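`C[Si](C)(C)O[CH2:2][C:1][Cl:9]`

A trimethylsilyloxy group sits on C2 and a chlorine atom, Cl9, sits on the neighbouring carbon C1 in the step `C[Si](C)(C)O[CH2:2][C:1][Cl:9]>>C[Si](C)(C)O/[CH:2]=[CH:1]/[Cl:9]`. As drawn, from left to right, this step is a 1,2-shift of hydrogen in a singlet carbene. The reactant `C[Si](C)(C)O[CH2:2][C:1][Cl:9]` is a carbene: C1 is bonded to two atoms, C2 and Cl9, and carries no hydrogen. C2 is a methylene carbon that holds two hydrogens, one of them named H2, besides the oxygen and C1. The oxygen links C2 to a silicon atom bearing three methyl groups. The product `C[Si](C)(C)O/[CH:2]=[CH:1]/[Cl:9]` is an alkene whose carbons C2 and C1 each hold one hydrogen, with the trimethylsilyloxy group on C2 and Cl9 on C1 drawn trans to each other across the double bond. H2 passes from C2 to C1: H2-C1 forms and H2-C2 breaks. C2-C1 rises to a double bond. One set of geometries, optimised at B3LYP-D3(BJ)/def2-SVP, serves both levels; each reaction energy is taken between the reactant and the product, each at its lowest located minimum; the energies are electronic, in the gas phase. The reaction energy of this step is -62.9 kcal/mol at B3LYP-D3(BJ)/def2-SVP, -58.6 kcal/mol at ωB97M-V/def2-TZVP; the shift is +4.3 kcal/mol. For this class (117 counted steps), the median shift is +3.7 kcal/mol, with eight of ten between +2.6 kcal/mol and +5.4 kcal/mol; this step, one of those counted, lies inside that span. For a further step in this class, the estimate of the reaction energy at ωB97M-V/def2-TZVP is the value at B3LYP-D3(BJ)/def2-SVP plus 3.7 kcal/mol, allowing 1.7 kcal/mol (how far the span above reaches from its median); what the margin covers is the shift's spread among the counted steps, not the error of either level. For this step the rule yields -62.9 kcal/mol plus 3.7 kcal/mol, that is -59.2 kcal/mol; the calculation at ωB97M-V/def2-TZVP has -58.6 kcal/mol; the difference, 0.6 kcal/mol, is inside the margin.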